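`O=[C:8]=[CH:1]F.CC(C)(C)OC[CH:4]=[O:6]>>CC(C)(C)OC[C@H:4]1[C@@H:1](F)[C:8](=O)[O:6]1`
`O=[C:8]=[CH:1]Cl.CC(C)(C)OC[CH:4]=[O:6]>>CC(C)(C)OC[C@H:4]1[C@@H:1](Cl)[C:8](=O)[O:6]1`
As drawn, from left to right, either reaction is a [2+2] cycloaddition of a ketene with a carbonyl compound to a beta-lactone.

The single change: the fluoro member has a fluorine atom on C1 where the chloro member has a chlorine atom. Everything else in the two drawings is identical. The ketene is a three-atom chain: C1 carries the halogen and one hydrogen and is double-bonded to C8, and C8 is double-bonded to an unlabelled oxygen. The aldehyde is the same molecule in both reactions: C4 carries one hydrogen, is double-bonded to O6, and is joined to a methylene group, whose ether oxygen bears a tert-butyl group. Bonds, the same for both members: C1-C4 forms and C8-O6 forms. As drawn, no bond breaks outright: C1-C8 drops to a single bond and C4-O6 drops to a single bond. The halogen sits directly on C1, an atom that gains a bond, and it stays there in the product. Each product is a four-membered lactone ring of three carbons and one oxygen. Going round it: C4, C1, C8, O6, with the unlabelled oxygen still double-bonded to C8. Both products are drawn with defined configuration at C1 and C4.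

No structure is optimised anew for the other kind of energy: geometries and harmonic frequencies are those of B3LYP-D3(BJ)/def2-SVP; the two barriers have one kind of zero: the separated molecules; at 1.0 kcal/mol or less a gap counts as too close to call; the barriers are told at B3LYP-D3(BJ)/def2-SVP, in the gas phase, all of them; 298.15 K and 1 atm, ideal gas, are the conditions of the free energies; two freely moving molecules have become one body at the saddle point, which trades translation and rotation for vibration, and the free energy counts this trade where the electronic energy does not. In electronic energy the barrier is 6.6 kcal/mol for the fluoro member and 12.9 kcal/mol for the chloro member; between the two lies a gap of 6.3 kcal/mol, the fluoro member being the lower. For the fluoro member the barrier in free energy is 21.1 kcal/mol, for the chloro member it is 27.9 kcal/mol; the gap is 6.8 kcal/mol, and the lower barrier is the fluoro member's. The change from electronic energy to free energy moves the fluoro member's barrier by +14.5 kcal/mol and the chloro member's by +15.0 kcal/mol; the gap between the two, counted as the chloro member's barrier less the fluoro member's, changes from +6.3 kcal/mol to +6.8 kcal/mol, by 0.5 kcal/mol. For the 461 pairs counted in this class, which 357 reactions make up, the sizes of the moves have these medians: 14.1 kcal/mol for a barrier, 0.3 kcal/mol for a gap; for eight of ten gaps the move is 0.8 kcal/mol or less; of the 338 pairs whose gap is called in electronic energy, the order is kept in free energy by 325, turned round by none and too close to call for 13; this pair is one of those counted. For a further pair of this class, the gap in electronic energy stands for the gap in free energy, give or take 0.8 kcal/mol in eight cases of ten; a barrier by itself moves by 14.1 kcal/mol in the median, at least twice as far as a gap (0.3 kcal/mol); what is counted is how the change of the kind of energy carries through a pair, not the error of the harmonic treatment. This pair's gap moves by 0.5 kcal/mol, within the 0.8 kcal/mol that eight of ten keep; the pair's order holds: the fluoro member has the lower barrier in electronic energy and in free energy.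

How often such an estimate holds was counted on some computed cases of the class; for further cases it may hold less often.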